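`N/[CH:5]=[N:3]\[CH:7]=[CH:6]/O`

An amino group sits on C5 and a hydroxyl group sits on C6. These two carbons are the ends of a chain of four atoms that runs C5, N3, C7, C6. N3 carries no group of its own, and C7 bears only hydrogen. The reaction as drawn is `N/[CH:5]=[N:3]\[CH:7]=[CH:6]/O>>N[CH:5]1[N:3]=[CH:7][CH:6]1O`.

Across the arrow, C6-C5 forms. C5-N3 drops to a single bond, C7-N3 rises to a double bond, and C6-C7 drops to a single bond. The drawn product holds a four-membered ring with a carbon-nitrogen double bond in it. The amino and hydroxyl groups stay where they were.

From the structures one would expect a thermal electrocyclic closure, with four electrons shifting along the chain as the ends join. The forecaster reasoned that nothing else is made or broken, so the path should run through a single concerted transition state in one stage. The forecaster judged that overlap between the ends would be poor until they stood close, so the transition state should look like the ring and come late. It thought that a small ring of this kind would make the closure costly. The forecaster argued that the amino and hydroxyl groups would lose their conjugation with the chain as the ends pyramidalized, and that this would add to the barrier. Repulsion between the two groups across the new bond should add to it as well.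

Now the path itself, with C6-C5 as the bond to watch. What follows is electronic energy at B3LYP-D3(BJ)/def2-SVP in the gas phase wherever nothing else is named, with each barrier counted from the minimum at the reactant end of the path. The bond orders are of Wiberg's kind, in the IAO basis and the charges are IAO charges. Watching C6-C5, at 4% of the stretch of the path in which the bonds change the electronic energy at B3LYP-D3(BJ)/def2-SVP in the gas phase is 60.4 kcal/mol above the minimum at the reactant end of the path, with C6-C5 at 2.44 Å (bond order 0.15).

Where does the transition state lie? The transition state lies at 38% of the stretch of the path in which the bonds change. As to its position, the blind forecast that the transition state would be late does not hold: judged by how far the bond changes have come, the transition state is central. Where on the stretch does C6-C5 reach the halfway mark of its change? C6-C5 reaches half of its change at 40% of the stretch of the path in which the bonds change.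

In the calculation the saddle point carries a barrier of 75.6 kcal/mol in electronic energy above the minimum at the reactant end of the path at B3LYP-D3(BJ)/def2-SVP in the gas phase. Beside it stands a barrier of 73.7 kcal/mol in electronic energy above the minimum at the reactant end of the path at ωB97M-V/def2-TZVP//B3LYP-D3(BJ)/def2-SVP in the gas phase. The blind forecast of 38.0 kcal/mol for the barrier in electronic energy above the minimum at the reactant end of the path at B3LYP-D3(BJ)/def2-SVP in the gas phase came out 37.6 kcal/mol too low.

Now the shape of the path: the blind forecast that the path would run in one stage holds: along the path the bonds change in one stage.

Back on C6-C5, at 75% of the stretch of the path in which the bonds change the electronic energy at B3LYP-D3(BJ)/def2-SVP in the gas phase is 58.8 kcal/mol above the minimum at the reactant end of the path, with C6-C5 at 1.95 Å (bond order 0.80). The point at 75% of that stretch is not the path's end: its energy stands 29.8 kcal/mol above the minimum at the product end of the path. The calculation gives a 29.0 kcal/mol reaction energy in electronic energy between the minima at the two ends of the path at B3LYP-D3(BJ)/def2-SVP in the gas phase. On the same geometries the more reliable ωB97M-V/def2-TZVP gives this step a reaction energy of +20.4 kcal/mol.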